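Question: which bonds change in the step `N#C[C:3]1=[C:6](C#N)[C@@:2]2(c3ccco3)[CH:8]=[CH:4][C@@H:1]1[CH2:7][CH2:10]2>>N#C[c:3]1[c:6](C#N)[c:2](-c2ccco2)[cH:8][cH:4][cH:1]1.[CH2:7]=[CH2:10]`, and how high is its barrier?

The step drawn here, read from left to right, is a retro-Diels-Alder loss of an alkene from a bicyclooctadiene to an arene.

The two cyano groups sit on C3 and C6, the two ends of one carbon-carbon double bond. The furyl group sits on C2, a bridgehead carbon joined directly to C6; it is a furan ring attached through the carbon next to its oxygen. The other bridgehead, C1, bears one hydrogen and is joined directly to C3. Three bridges of two carbons each link C1 and C2. One is the pair C3 and C6 with the cyano groups. The second is the pair C4 and C8, which holds a further double bond and one hydrogen on each carbon; C8 is joined to C2 and C4 to C1. The third is the saturated pair C7 and C10, two methylene groups, with C10 joined to C2 and C7 to C1. Any two bridges and the two bridgeheads make a six-membered ring, which gives three such rings in the drawn molecule.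

Two bonds break, C2-C10 and C1-C7, and these are the two links from the bridgeheads to the saturated bridge. C7-C10 rises to a double bond, and the two methylene groups become ethene, `C=C`. C2-C6, C2-C8, C3-C1 and C1-C4 gain double-bond character, while C6-C3 and C4-C8, drawn double in the reactant, give up double-bond character. What is new in `N#Cc1cccc(-c2ccco2)c1C#N` is a benzene ring, with the two cyano groups and the furyl group on three adjacent ring carbons. No bond of the cyano groups or of the furan ring changes as drawn.

Both barriers count from the reactant at its lowest located minimum, at B3LYP-D3(BJ)/def2-SVP, with geometries and harmonic frequencies of that level, as an ideal gas at 298.15 K and 1 atm; in this class one molecule passes through the saddle point. Added here are the changes in zero-point energy and thermal enthalpy and the entropy term, which is minus the temperature times the change in entropy. This reaction's barrier: 25.9 kcal/mol in electronic energy, 23.0 kcal/mol in free energy; the correction is -2.9 kcal/mol. The entropy term alone comes to -0.7 kcal/mol: a single molecule keeps its translation and nearly all its rotation on the way to the saddle point. In the 113 reactions counted for this class the median correction is -3.0 kcal/mol, four in five from -3.4 kcal/mol to -2.7 kcal/mol; here it lies inside that range. For a further reaction of the class: its electronic barrier less 3.0 kcal/mol, margin 0.4 kcal/mol: enough in at least four of five counted reactions. For this reaction the median correction gives 22.9 kcal/mol, the computed barrier 23.0 kcal/mol: a gap of 0.1 kcal/mol, inside the margin. B3LYP-D3(BJ)/def2-SVP puts this step's electronic barrier too low: on the same geometries ωB97M-V/def2-TZVP gives 34.0 kcal/mol.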